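I start at the reactant end and read the drawing. The reaction as drawn is `C[Si](C)(C)C[N+:9]([CH-:6][CH:7]=[CH2:5])=[CH2:4]>>C[Si](C)(C)C[N:9]1[CH:6]=[CH:7][CH2:5][CH2:4]1`. As drawn, from left to right, this step is a 1,5-electrocyclisation of a C-vinyl azomethine ylide.

I take the left side atom by atom. N9 carries a formal plus charge. It is bonded to three carbons: C4, C6 and the methylene carbon of the trimethylsilylmethyl group. N9-C4 is drawn as a double bond, and C4 is a methylene end. C6 carries a formal minus charge and one hydrogen. C6 is bonded to N9 on one side and to C7 on the other. C7 is joined to C5 by a double bond, and C5 is another methylene end. So the chain runs C4, N9, C6, C7, C5, with a methylene end at each terminus.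

Now the right side. The drawn molecule there holds a five-membered ring with one nitrogen in it. The trimethylsilylmethyl group stays on N9. N9 and C6 carry no formal charge on this side.

I fix what has to change. C4-C5 forms, and it closes the ring. N9-C4 drops to a single bond. C7-C5 drops to a single bond. C6-C7 rises to a double bond. That settles the drawing, and I move on to the path.

I need a scale for it. Energies are given in electronic energy at B3LYP-D3(BJ)/def2-SVP in the gas phase, unless something else is named, and a barrier is counted from the minimum at the reactant end of the path. Bond orders are Wiberg bond orders in the IAO basis. C4-C5 is the bond I will watch.

Where does the transition state lie? The transition state comes at 37% of the stretch of the path in which the bonds change. I turn to C4-C5 at this place, and at 37% of the stretch of the path in which the bonds change the electronic energy at B3LYP-D3(BJ)/def2-SVP in the gas phase is 12.1 kcal/mol above the minimum at the reactant end of the path, with C4-C5 at 2.41 Å (bond order 0.46).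

How high is the barrier? The calculation gives a 12.1 kcal/mol barrier in electronic energy above the minimum at the reactant end of the path at B3LYP-D3(BJ)/def2-SVP in the gas phase. Beside it stands an 11.0 kcal/mol barrier in electronic energy above the minimum at the reactant end of the path at ωB97M-V/def2-TZVP//B3LYP-D3(BJ)/def2-SVP in the gas phase.

How far has the bond change come at the transition state? Judged by how far the bond change has come at the transition state, 35% (under 40% early, over 60% late), the transition state is early; the per cent of the stretch says where it lies on the way, which is another measure. Along the path the bonds change in one stage.

Where is C4-C5 half changed? C4-C5 is half changed at 49% of the stretch of the path in which the bonds change.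

I stay with C4-C5 and go on toward the ring, and at 96% of the stretch of the path in which the bonds change the electronic energy at B3LYP-D3(BJ)/def2-SVP in the gas phase is 19.4 kcal/mol below the minimum at the reactant end of the path, with C4-C5 at 1.76 Å (bond order 0.95). At 96% of that stretch the path is not yet at its end: the energy there lies 12.6 kcal/mol above the minimum at the product end of the path. The step comes with a reaction energy in electronic energy between the minima at the two ends of the path at B3LYP-D3(BJ)/def2-SVP in the gas phase that comes to -32.0 kcal/mol.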